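The forecaster could see the two drawn structures, the list of bonds that change, and the method that was to be used. It could see no energy, no length and no geometry of the saddle point.

The reactant is `[H]/[N:2]=[CH:1]/[O:4]/[CH:7]=C\C` and the product is `C/C=[CH:7]/[NH:2][CH:1]=[O:4]`. In the reactant the propenyl carbon C7 hangs on oxygen O4, and C1 sits between O4 and N2, drawn with a double bond to nitrogen. In the product C7 hangs on N2, and C1 is drawn with a double bond to oxygen. Between the two pictures C7-N2 forms and C7-O4 breaks. C1-O4 rises to a double bond, and C1-N2 drops to a single bond. The reacting atoms N2, C1, O4 and C7 make a ring of four atoms at the transition state.

The forecaster reasoned that so small a ring would hold C7 partly bonded to both heteroatoms at once. It reasoned that the propenyl double bond could give little help to the changing bonds. From this the forecaster expected a barrier above those of shifts through roomier rings. The forecaster thought that the amide product should lie markedly below the reactant. It reasoned that the transition state would therefore look like the reactant. The forecaster pictured the breaking bond as a strongly stretched single bond, and it expected the forming bond to be the longer of the two.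

Now to the geometry of the saddle point, where the calculation gives lengths of 2.01 Å for C7-N2 and 1.98 Å for C7-O4 at the transition state. A word on terms: by bond order is meant the Wiberg bond order in the IAO basis, by charge the IAO charge, at B3LYP-D3(BJ)/def2-SVP on the data set's geometries. The two bonds to the moving carbon come out with a bond order of 0.43 for C7-N2 at the transition state and a bond order of 0.42 for C7-O4. The two bonds inside the backbone show a bond order of 1.38 for C1-O4 and a bond order of 1.59 for C1-N2. On how far each of the two bonds at C7 has changed: C7-N2 has made 42% of its change in bond order, and C7-O4 has made 56% of its change in bond order. For the pair, on average the two forming and breaking bonds stand at 49% of their change in bond order. The charges give C7 with a charge of 0.17 e, flanked by O4 with a charge of -0.46 e and N2 with a charge of -0.47 e.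

Next come the energies, and here what follows is electronic energy at B3LYP-D3/TZVP in the gas phase wherever nothing else is named, with each barrier counted from the reactant as the data set optimised it on its own. The energies are the RGD1 data set's own, at B3LYP-D3/TZVP; the set assigned the saddle point to this reaction with a trained classifier and reports no path followed from it at a DFT level; bond orders and charges are ours, at B3LYP-D3(BJ)/def2-SVP on the data set's geometries. For the forward step the calculation gives a barrier in electronic energy at B3LYP-D3/TZVP in the gas phase (above the reactant as the data set optimised it on its own) that comes to 79.0 kcal/mol. Between the two sides it gives a reaction energy of -21.9 kcal/mol in electronic energy at B3LYP-D3/TZVP in the gas phase (between the molecules of the two sides, each as the data set optimised it on its own). For the way back it gives a reverse barrier of 100.8 kcal/mol in electronic energy at B3LYP-D3/TZVP in the gas phase (above the product as the data set optimised it on its own).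

That leaves the verdicts, item by item. On the height of the barrier: the blind forecast of 42.0 kcal/mol for the barrier in electronic energy at B3LYP-D3/TZVP in the gas phase (above the reactant as the data set optimised it on its own) lies 37.0 kcal/mol under the calculated value. On the look of the saddle point: the blind forecast that the transition state would be early does not hold: the saddle point is central. On the forming bond: the blind forecast of 2.00 Å for C7-N2 at the transition state is 0.01 Å shorter than the calculated value and counts as a hit. On the breaking bond: the forecast of 1.85 Å for C7-O4 is 0.13 Å shorter than the calculated value and counts as a hit.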